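Let us stay at the reactant end of the path for a while, with the anion on the board and every bond as drawn: `N#Cc1cccc([C:6](=O)[O:7][N-:2][C:1](=O)[CH3:3])c1`. The whole step, with its labels, is `N#Cc1cccc([C:6](=O)[O:7][N-:2][C:1](=O)[CH3:3])c1>>O=[C:1]=[N:2][CH3:3].N#Cc1cccc([C:6](=O)[O-:7])c1`. The step drawn here, read from left to right, is a Lossen rearrangement of an O-acyl hydroxamate anion to an isocyanate and a carboxylate ion.

We read the anion atom by atom. N2 carries the negative charge and is bonded to two atoms, C1 and O7. C1 is a carbonyl carbon, and it holds the methyl carbon C3. O7 links N2 to C6, the carbonyl carbon on the benzene ring, and that ring also bears the cyano group. Now we compare the two sides of the arrow. On the right the methyl carbon C3 sits on N2, so C3-N2 forms and C3-C1 breaks. O7 has parted from N2, so N2-O7 breaks as well, and O7 leaves with C6 in the carboxylate ion. C1 and N2 stay joined, and in the isocyanate C1-N2 rises to a double bond. The cyano group and the ring stand alike on both sides. One bond forms, then, and two break, and C3 moves from one atom to its neighbour.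

We want to follow these three bonds along the path, and for that we fix our terms. Unless something else is named, an energy here is an electronic energy at B3LYP-D3(BJ)/ma-def2-SVP (with p functions on hydrogen) in a conductor-like polarizable continuum model of water, and a barrier is counted from the minimum at the reactant end of the path; the geometries were optimised in that medium too. The bond orders are of Wiberg's kind, in the IAO basis.

We begin with the distance from C3 to N2 and with the two bonds that must break. 3% into the stretch of the path in which the bonds change, the electronic energy at B3LYP-D3(BJ)/ma-def2-SVP (with p functions on hydrogen) in a conductor-like polarizable continuum model of water stands at 10.9 kcal/mol above the minimum at the reactant end of the path; C3-N2 is 2.35 Å long (bond order 0.03), C3-C1 is 1.55 Å long (0.94), N2-O7 is 1.65 Å long (0.78). The path runs in one stage.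

Where does the transition state lie? The transition state lies at 45% of the stretch of the path in which the bonds change. The climb to it comes out as a 26.7 kcal/mol barrier in electronic energy above the minimum at the reactant end of the path at B3LYP-D3(BJ)/ma-def2-SVP (with p functions on hydrogen) in a conductor-like polarizable continuum model of water. We write beside it a 27.9 kcal/mol barrier in electronic energy above the minimum at the reactant end of the path at ωB97M-V/def2-TZVP//B3LYP-D3(BJ)/ma-def2-SVP (with p functions on hydrogen) in a conductor-like polarizable continuum model of water.

We look again at N2-O7, and at C3 with its two partners C1 and N2. 45% into the stretch of the path in which the bonds change, the electronic energy at B3LYP-D3(BJ)/ma-def2-SVP (with p functions on hydrogen) in a conductor-like polarizable continuum model of water stands at 26.7 kcal/mol above the minimum at the reactant end of the path; C3-N2 is 2.02 Å long (bond order 0.34), C3-C1 is 1.71 Å long (0.59), N2-O7 is 2.19 Å long (0.22). At 45% of that stretch the path is not yet at its end: the energy there lies 63.3 kcal/mol above the minimum at the product end of the path. The step as a whole carries a reaction energy of -36.6 kcal/mol in electronic energy between the minima at the two ends of the path at B3LYP-D3(BJ)/ma-def2-SVP (with p functions on hydrogen) in a conductor-like polarizable continuum model of water.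

Do the three bonds change together or one after the other? Along the path N2-O7 changes before C3-N2, and along the path N2-O7 changes before C3-C1.

And how far have the three bonds come at the transition state? The three forming and breaking bonds have made 49% of their change in bond order at the transition state, on average: by that measure (under 40% early, over 60% late) it is central; where it lies on the way, in per cent of the stretch, is another measure.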